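Question: for the reaction `OCC(C[OH:2])OCN1CNc2c(O)ncnc21.Cn1cc[n+:9]([C:8](C)=O)c1.CC(C)C(=O)[O-:5]>>C[C:8](=O)[O:2]C[C@H](CO)OCN1CNc2c(O)ncnc21.CC(C)C(=O)[OH:5].Cn1cc[n:9]c1`, which bonds change, how long are they at the saddle point, and how large is the barrier?

O2 belongs to a hydroxyl group of the substrate. It carries H2 and sits on a methylene carbon, and that carbon is joined to the central carbon of the chain, which also bears a second hydroxymethyl group and an ether oxygen. C8 is the carbonyl carbon of the acetyl methylimidazolium. It bears a methyl group and a doubly bonded oxygen, and it is bonded to N9, a nitrogen of the positively charged ring. O5 is an oxygen of the carboxylate group of the isobutyrate, which has a formal negative charge, and the carboxylate carbon bears an isopropyl group.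

In kind, the step is an acyl transfer from an acyl imidazolium ion to an alcohol, with a carboxylate taking the proton.

O2-C8 forms and H2-O5 forms. C8-N9 breaks and O2-H2 breaks. In the products, O2 carries the acetyl group, O5 carries the former H2, and the methylimidazole ring is neutral.

The forecaster was given the structures, the changing bonds, the method and the questions, but no number. The forecaster pictured the reactants as an ion pair held by strong electrostatic attraction. It reasoned that this attraction must be partly given up, and that charge should stay only partly separated at the saddle point. The forecaster reasoned that the very electrophilic acyl group and the excellent neutral leaving group should help the step. The forecaster argued that a naked carboxylate should be a strong base in the gas phase. The forecaster expected a tetrahedral arrangement at C8 to cost energy within the tightly bound partners. The forecaster expected substantial but incomplete cleavage of C8-N9 in the transition structure because the cationic leaving group should depart easily. The forecaster expected H2 to sit past the midpoint toward O5. It reasoned that an alcohol could not build a bond to C8 effectively without shedding much of its positive charge.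

Now the geometry. In the calculation, the reactant side has C8-N9 at 1.45 Å in the path's first minimum and O2-H2 at 1.03 Å at the start of the path. The computed saddle point has lengths of 1.96 Å for O2-C8 and 1.06 Å for H2-O5 and 1.52 Å for C8-N9 and 1.43 Å for O2-H2. The product side has O2-C8 at 1.37 Å at the product end and H2-O5 at 0.98 Å at the product end. The blind guess of 1.15 Å for H2-O5 in the transition state lay 0.09 Å too long. For the leaving group, the guess of 1.70 Å for C8-N9 proved 0.18 Å too long.

The bond orders are Wiberg values, by GFN2-xTB. The two forming bonds show an O2-C8 bond order of 0.33 at the transition state and an H2-O5 bond order of 0.64. The two breaking bonds show a C8-N9 bond order of 0.82 and an O2-H2 bond order of 0.20.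

Energy comes last. Both energies and geometries were computed with the neural network potential OrbMol v2. The potential approximates ωB97M-V with def2-TZVPD. Every electronic energy holds a correction from a small network taught on like steps at the potential's target DFT level. Counting starts at the path's first minimum, in gas-phase electronic energy; at the start of the path the molecules form one complex. The computation finds a barrier of 8.1 kcal/mol. The blind guess of 13.0 kcal/mol for the barrier ended up 4.9 kcal/mol too high. For the step as a whole, the computed figure is an energy of reaction of -13.7 kcal/mol from start to end of the path, with the products together as one complex. The barrier starts from one arrangement and conformer of the partners, and a lower one may exist. Electronic energies contain no zero-point energy, while a hydrogen moves in this step. A hydrogen bond that is not drawn joins a hydroxyl hydrogen of the substrate that stays on its atom to O2 at the start and at the transition state. The path ends with the imidazole off the carbon, and a shallow adduct in between cannot be ruled out at the reference level.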